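In `[H]/N=[C:8](/C#N)[O:2][CH:3]=O>>[H]/N=[CH:8]/C#N.O=[C:3]=[O:2]`, C8-H3 forms, C3-H3 breaks, C8-O2 breaks and O2-C3 rises to a double bond. A class here gathers steps in which the same bonds change; in this step a carbon-hydrogen bond forms, a carbon-hydrogen bond breaks, a carbon-oxygen bond breaks and a carbon-oxygen single bond becomes a double bond; its fellow members are steps that start from one molecule, from two public data sets, recomputed here. The class takes in which changing bonds share an atom and leaves out all else in a structure; in size the members go up to 9 non-hydrogen atoms.

The reactant `[H]/N=[C:8](/C#N)[O:2][CH:3]=O` is a formate ester. Its single-bonded oxygen O2 links the formyl carbon C3 to C8, and C8 is the carbon of an imine: it carries a double bond to a nitrogen that bears one hydrogen, and a cyano group as its third substituent. C3 carries the carbonyl oxygen and the formyl hydrogen H3, the one hydrogen of the molecule that stands on carbon. One molecule enters the step and two leave it. H3 passes from C3 to C8. At the saddle point the reacting atoms C8, O2, C3 and H3 form a ring of four atoms. The new C8-H3 bond leaves C8 bearing hydrogen, the imine nitrogen and the cyano group, in the product `[H]/N=C/C#N`. The new double bond O2-C3 leaves C3 bearing two doubly bonded oxygens, in carbon dioxide, `O=C=O`.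

Gas phase, electronic energies, barriers from the minimum at the reactant end of the path; the geometries come from B3LYP-D3(BJ)/def2-SVP. 61.6 kcal/mol at B3LYP-D3(BJ)/def2-SVP, 68.6 kcal/mol at ωB97M-V/def2-TZVP: this step's barrier moves by +7.0 kcal/mol between the two. Among the 64 steps of its class computed alike the median move is +2.5 kcal/mol; between +1.3 kcal/mol and +4.9 kcal/mol lie eight of ten: this step lies over the upper end of that span. To estimate the barrier at ωB97M-V/def2-TZVP of a next step computed alike, take its barrier at B3LYP-D3(BJ)/def2-SVP, add the median of the class and keep 2.4 kcal/mol as allowance; eight of ten or more of the counted steps lay inside. If nothing is added, this step's barrier at B3LYP-D3(BJ)/def2-SVP is 7.0 kcal/mol off the one at ωB97M-V/def2-TZVP; adding the median gives 64.1 kcal/mol and leaves 4.5 kcal/mol: outside the allowance. This step belongs to the 64 steps counted.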